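Question: for the rearrangement `[CH2:3]=[CH:8][CH-:1][O:2][CH2:7][CH:9]=[CH2:10]>>[CH2:3]=[CH:8][C@@H:1]([O-:2])[CH2:10][CH:9]=[CH2:7]`, how high is the barrier, how long are the two changing bonds at the saddle point, and where on the path does that saddle point lie?

The forecaster thought at once of a single cyclic shift. As drawn, the reactant `[CH2:3]=[CH:8][CH-:1][O:2][CH2:7][CH:9]=[CH2:10]` carries its formal negative charge on C1, which is bonded to O2 on one side and to C8 on the other. O2 carries an allyl group made of C7, C9 and C10. In the product `[CH2:7]=[CH:9][CH2:10][C@H:1]([O-:2])[CH:8]=[CH2:3]` the negative charge stands on O2. C10-C1 forms and C7-O2 breaks. The reacting atoms C1, O2, C7, C9 and C10 make up a ring of five atoms.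

The forecaster reasoned that the charge on the carbanion carbon would be spread over the neighbouring double bond, and it thought that this spreading should push the barrier up somewhat. The forecaster argued that the driving force should be large, since a carbanion would become an alkoxide. It reasoned that such a pull toward the product should place the transition state early. The forming carbon-carbon bond was therefore expected to be still long. The breaking carbon-oxygen bond was expected to be stretched only somewhat beyond its normal length. The forecaster held that cyclic anionic shifts of this shape should have low intrinsic barriers, and it expected the delocalised carbanion to add a small penalty on top.

Now the geometry. The calculation gives a C7-O2 distance of 1.45 Å at the reactant end of the path and a C10-C1 distance of 1.61 Å at the product end of the path, which mark the two ends for these bonds. The saddle point shows lengths of 2.93 Å for C10-C1 and 1.66 Å for C7-O2 at the transition state. It has a single imaginary frequency of 408i cm-1, and of the stretching of the two forming and breaking bonds in the imaginary mode, C7-O2 makes up 100%.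

How far have the bonds changed there? For what comes next, charges are IAO charges and bond orders are Wiberg bond orders in the IAO basis, at B3LYP-D3(BJ)/def2-SVP. The calculation gives a bond order of 0.14 for C10-C1 at the transition state and a bond order of 0.67 for C7-O2. On this scale C10-C1 has covered 8% of the way to its product bond order, and C7-O2 has covered 28% of the way to its product bond order. As for the two against each other, at the transition state, C10-C1 is less advanced than C7-O2. Within the allyl group on O2 the calculation gives a bond order of 1.20 for C9-C7 at the transition state and a bond order of 1.67 for C10-C9. On the side of the carbanion it gives a bond order of 1.34 for C8-C1 and a bond order of 1.60 for C3-C8.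

The charges are the next thing to ask about. For C1 the calculation gives a charge of -0.19 e on C1 at the reactant end of the path and a charge of -0.09 e on C1 at the transition state. For O2 it gives a charge of -0.38 e on O2 at the reactant end of the path and a charge of -0.41 e on O2 at the transition state.

The energies come last. As a convention, the level is ωB97X-D/def2-TZVP//B3LYP-D3(BJ)/def2-SVP in the gas phase and the energies are given in electronic energy, unless something else is named; a barrier is counted from the reactant at its lowest located minimum. The calculation gives a 4.7 kcal/mol barrier in electronic energy above the reactant at its lowest located minimum at ωB97X-D/def2-TZVP//B3LYP-D3(BJ)/def2-SVP in the gas phase. For the whole step it gives a reaction energy of -33.7 kcal/mol in electronic energy between the separate, relaxed molecules of the two sides at ωB97X-D/def2-TZVP//B3LYP-D3(BJ)/def2-SVP in the gas phase.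

The guesses can now be taken one by one. On the place of the saddle point: the blind forecast that the transition state would be early holds: the saddle point is early. On the forming bond: the blind forecast of 2.30 Å for C10-C1 at the transition state came out 0.63 Å too short. On the breaking bond: the forecast of 1.95 Å for C7-O2 came out 0.29 Å too long. On the height of the climb: the blind forecast of 13.0 kcal/mol for the barrier in electronic energy above the reactant at its lowest located minimum at ωB97X-D/def2-TZVP//B3LYP-D3(BJ)/def2-SVP in the gas phase came out 8.3 kcal/mol too high.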